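`CC(C)c1cccc(-[n:2]2[n:7][n:8][c:3](C)[n:9]2)c1`

Notes to self on this one. The ring is a tetrazole, five atoms. A methyl group sits on C3, and N2 carries an aryl ring with an isopropyl group on it.

The step as drawn: `CC(C)c1cccc(-[n:2]2[n:7][n:8][c:3](C)[n:9]2)c1>>CC(C)c1cccc([N-:2][N+:9]#[C:3]C)c1.[N:8]#[N:7]`.

As drawn, from left to right, this step is a loss of dinitrogen from a 2,5-disubstituted tetrazole to a nitrile imine.

Two bonds break, C3-N8 and N2-N7. N7 and N8 leave as dinitrogen, and N2, N9 and C3 stay on the aryl ring as a chain.

How hard should that be? The forecaster reasoned that the ring's stabilisation would be given up as the two bonds stretched. It expected dinitrogen to take shape only late, with little of the triple-bond payoff at the saddle point. The forecaster argued that the aryl group would help by delocalizing the negative charge developing on the nitrogen next to it. The forecaster judged that the methyl and isopropyl groups would have only a small influence. The forecaster concluded that the step would be slow.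

The forecaster reasoned that the triple bond of dinitrogen would recover a large part of the energy lost with the ring stabilisation and the two bonds. It expected the charge-separated nitrile imine to stay high in energy, with only modest help from the aryl and methyl groups. The forecaster concluded that the step would remain uphill in electronic energy.

Now the energies. Barriers are counted from the minimum at the reactant end of the path; unless something else is named they are given in electronic energy, in the gas phase, at ωB97M-V/def2-TZVP//B3LYP-D3(BJ)/def2-SVP.

The calculation finds a barrier of 47.1 kcal/mol in electronic energy above the minimum at the reactant end of the path at ωB97M-V/def2-TZVP//B3LYP-D3(BJ)/def2-SVP in the gas phase.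

The blind forecast of 40.0 kcal/mol for the barrier in electronic energy above the minimum at the reactant end of the path at ωB97M-V/def2-TZVP//B3LYP-D3(BJ)/def2-SVP in the gas phase came out 7.1 kcal/mol too low.

Next, the kind of energy. Zero-point energy is the first correction, and it brings a barrier of 43.5 kcal/mol in electronic energy with zero-point energy above the minimum at the reactant end of the path at ωB97M-V/def2-TZVP//B3LYP-D3(BJ)/def2-SVP in the gas phase.

For enthalpy the saddle point stands at a barrier of 44.2 kcal/mol in enthalpy above the minimum at the reactant end of the path at ωB97M-V/def2-TZVP//B3LYP-D3(BJ)/def2-SVP in the gas phase.

The free energy of activation is the free-energy difference between the saddle point and the starting minimum, the quantity that enters a rate expression.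

The harmonic treatment gives a barrier of 42.6 kcal/mol in free energy (harmonic, 1 atm) above the minimum at the reactant end of the path at ωB97M-V/def2-TZVP//B3LYP-D3(BJ)/def2-SVP in the gas phase. With the other standard state the calculation has a barrier of 42.6 kcal/mol in free energy (harmonic, 1 M) above the minimum at the reactant end of the path at ωB97M-V/def2-TZVP//B3LYP-D3(BJ)/def2-SVP in the gas phase.

Grimme's handling of the low modes brings a barrier of 42.8 kcal/mol in free energy (low modes after Grimme, 1 atm) above the minimum at the reactant end of the path at ωB97M-V/def2-TZVP//B3LYP-D3(BJ)/def2-SVP in the gas phase. Its partner at the other standard state is a barrier of 42.8 kcal/mol in free energy (low modes after Grimme, 1 M) above the minimum at the reactant end of the path at ωB97M-V/def2-TZVP//B3LYP-D3(BJ)/def2-SVP in the gas phase.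

Now the same geometries with other functionals and basis sets. On the geometries optimised at B3LYP-D3(BJ)/def2-SVP, the saddle point's and those of the minima on both sides, the barrier in electronic energy above the minimum at the reactant end of the path in the gas phase comes to 39.6 kcal/mol at B3LYP-D3(BJ)/def2-SVP, 45.4 kcal/mol at M06-2X/6-311+G(d,p), 48.2 kcal/mol at M06-2X/6-31G(d) and 47.1 kcal/mol at ωB97M-V/def2-TZVP.

Worth writing down, the shifts from the geometry's own level: set against B3LYP-D3(BJ)/def2-SVP, M06-2X/6-311+G(d,p)//B3LYP-D3(BJ)/def2-SVP raises the barrier, counted from the minimum at the reactant end of the path, by 5.8 kcal/mol, both in electronic energy in the gas phase. Then the other one: set against B3LYP-D3(BJ)/def2-SVP, M06-2X/6-31G(d)//B3LYP-D3(BJ)/def2-SVP raises the barrier, counted from the minimum at the reactant end of the path, by 8.6 kcal/mol, both in electronic energy in the gas phase.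

Last, where the step leads.

The path ends with a reaction energy in electronic energy between the minima at the two ends of the path at B3LYP-D3(BJ)/def2-SVP in the gas phase that comes to 18.9 kcal/mol.

The calculation also shows a reaction energy in electronic energy between the minima at the two ends of the path at ωB97M-V/def2-TZVP//B3LYP-D3(BJ)/def2-SVP in the gas phase that comes to 20.8 kcal/mol.

The blind forecast of 18.0 kcal/mol for the reaction energy in electronic energy between the minima at the two ends of the path at ωB97M-V/def2-TZVP//B3LYP-D3(BJ)/def2-SVP in the gas phase came out 2.8 kcal/mol too low.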